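Which bonds change in the step `C/C=[C:4](N)\[C:8]([OH:1])=[C:9](/N)O>>[H]/[O+:1]=[C-:8]\[C:9](N)(O)/[C:4](N)=C\C`, and what does its barrier come to? C9-C4 has to be made and C8-C4 has to be broken. The bonds that change in this step: a carbon-carbon bond forms, a carbon-carbon bond breaks, a carbon-oxygen single bond becomes a double bond and a carbon-carbon double bond becomes a single bond; the members of its class, steps that start from one molecule, drawn from a public data set and recomputed here, share this pattern. For the class it counts which bonds change and which of them share an atom, nothing else in the molecule; no member has more than 10 non-hydrogen atoms.

The reactant is an open chain of five carbons with no ring. C4 carries an amino group and is double-bonded to a carbon that bears one hydrogen and a methyl group. C8 stands between C4 and C9 and carries the hydroxyl oxygen O1. C9 is joined to C8 by the second double bond of the chain and carries an amino group and a hydroxyl group of its own. In the step C4 changes its partner: joined to C8 in the reactant, it is joined to C9 in the product. At the saddle point three of the four labelled atoms, C4, C8 and C9, form a ring, and O1 lies outside it. In the product C9 has four single bonds, to C8, C4, its amino group and its hydroxyl group. C8-C9 drops to a single bond and C8-O1 rises to a double bond. C8 now bears O1 and C9 alone, with a formal negative charge, and O1, which keeps its hydrogen, bears a formal positive charge.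

In this class one molecule passes through the saddle point; its barriers here are measured from the minimum at the reactant end of the path, at B3LYP-D3(BJ)/def2-SVP, on that level's own geometries and harmonic frequencies, the gas ideal at 1 atm, 298.15 K. A Gibbs free energy of activation adds to the electronic barrier the changes in zero-point energy, thermal enthalpy and, times minus the temperature, entropy. -1.4 kcal/mol: that is the correction of this step, whose barrier is 68.1 kcal/mol in electronic energy and 66.7 kcal/mol in free energy. In the 65 steps counted for this class the median correction is -1.3 kcal/mol, four in five from -2.2 kcal/mol to -0.6 kcal/mol; this step's correction lies inside that range. With only the electronic barrier of a further step in hand: take off 1.3 kcal/mol, keep 0.9 kcal/mol as margin; at least four of five counted steps lay inside. Applied here the rule yields 66.8 kcal/mol, the calculation 66.7 kcal/mol; that leaves 0.1 kcal/mol, which is inside the margin.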